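Look at what sits on the reacting atoms in `CC(=O)[C:9]#[N+:8][N-:7]C.COC[C:2]#[N:4]>>COC[c:2]1[n:7](C)[n:8][c:9](C(C)=O)[n:4]1`. On the left, C9 carries an acetyl group and is joined by a triple bond to N8, which holds the formal positive charge. N7, bonded to N8, holds the formal negative charge and carries a methyl group. In the partner, C2 carries a methoxymethyl group and is joined by a triple bond to N4, and N4 carries no group at all. Now compare the product: C9-N4 and N7-C2 are new bonds, so a ring of five atoms closes.

The step drawn here, read from left to right, is a 1,3-dipolar cycloaddition of a nitrile imine to a nitrile.

How high is the barrier of this step? And when you hear a number for it, what kind of energy does that number stand for? You need an agreed starting point before you can answer. Unless something else is named, an energy here is an electronic energy at ωB97M-V/def2-TZVP on geometries from B3LYP-D3(BJ)/def2-SVP in the gas phase, and a barrier is counted from the separated molecules.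

What do you get on that footing? The calculation gives a 5.7 kcal/mol barrier in electronic energy above the separated molecules at ωB97M-V/def2-TZVP//B3LYP-D3(BJ)/def2-SVP in the gas phase. Is that the number to quote? It is one of several for the same saddle point, so let us go through them in turn.

Zero-point energy is the vibrational energy that a molecule keeps even in its lowest state. Count it in and you reach a 6.6 kcal/mol barrier in electronic energy with zero-point energy above the separated molecules at ωB97M-V/def2-TZVP//B3LYP-D3(BJ)/def2-SVP in the gas phase. Going from electronic energy to electronic energy with zero-point energy at B3LYP-D3(BJ)/def2-SVP in the gas phase moves the barrier, counted from the separated molecules, by 0.9 kcal/mol, which counts as about the same.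

Next on the ladder is enthalpy, with a 6.2 kcal/mol barrier in enthalpy above the separated molecules at ωB97M-V/def2-TZVP//B3LYP-D3(BJ)/def2-SVP in the gas phase.

And free energy? Here you meet a 19.3 kcal/mol barrier in free energy (harmonic, 1 atm) above the separated molecules at ωB97M-V/def2-TZVP//B3LYP-D3(BJ)/def2-SVP in the gas phase. Going from electronic energy to free energy (harmonic, 1 atm) at B3LYP-D3(BJ)/def2-SVP in the gas phase raises the barrier, counted from the separated molecules, by 13.6 kcal/mol.

Now change the treatment of the low modes, and you have a 19.8 kcal/mol barrier in free energy (low modes after Grimme, 1 atm) above the separated molecules at ωB97M-V/def2-TZVP//B3LYP-D3(BJ)/def2-SVP in the gas phase. Go back to the harmonic modes and change the standard state, and you arrive at a 17.4 kcal/mol barrier in free energy (harmonic, 1 M) above the separated molecules at ωB97M-V/def2-TZVP//B3LYP-D3(BJ)/def2-SVP in the gas phase. Both changes at once bring you to a 17.9 kcal/mol barrier in free energy (low modes after Grimme, 1 M) above the separated molecules at ωB97M-V/def2-TZVP//B3LYP-D3(BJ)/def2-SVP in the gas phase.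

Where does the step lead?

The path shows a -71.7 kcal/mol reaction energy in electronic energy between the minima at the two ends of the path at B3LYP-D3(BJ)/def2-SVP in the gas phase.

The step has a -76.3 kcal/mol reaction energy in electronic energy between the minima at the two ends of the path at ωB97M-V/def2-TZVP//B3LYP-D3(BJ)/def2-SVP in the gas phase.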